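`C/[N+:1]([CH2-:9])=[CH:5]/[C:3](C)=[O:6].CC[C:2]#[CH:4]`

C5-C2 and C9-C4 have to be made in `C/[N+:1]([CH2-:9])=[CH:5]/[C:3](C)=[O:6].CC[C:2]#[CH:4]>>CC[C:2]1=[CH:4][CH2:9][N:1](C)[C@@H:5]1[C:3](C)=[O:6]`, and the drawing breaks no bond.

As drawn, from left to right, this step is a 1,3-dipolar cycloaddition of an azomethine ylide to an alkyne.

What does each molecule bring to these bonds? The azomethine ylide has a nitrogen, N1, that carries a positive charge and a methyl group. On one side N1 bears C9, a methylene end with a negative charge. On the other side a double bond joins N1 to C5, and C5 carries one hydrogen and an acetyl group, attached through its carbonyl carbon C3, whose oxygen is O6. The alkyne has its triple bond between C2 and C4: C4 is the terminal carbon with one hydrogen, and C2 is the inner carbon with the ethyl group.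

What is new in the product? A five-membered ring of N1, C5, C2, C4 and C9 has appeared, with a double bond between C2 and C4. N1 is neutral, with a single bond to C5. C5 is a stereocentre bearing a hydrogen and the acetyl group, C2 bears the ethyl group, C4 bears one hydrogen and C9 bears two.

Measured from the separated molecules, the two barriers share one level, B3LYP-D3(BJ)/def2-SVP in the gas phase, which also gave geometries and harmonic frequencies; in this class two molecules meet at the saddle point.

At absolute zero the vibrations still hold energy, the zero-point energy; its change up to the saddle point corrects the electronic barrier.

This step shows 3.6 kcal/mol as electronic barrier and 4.6 kcal/mol with zero-point energy, hence a correction of +1.0 kcal/mol.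

With 209 of the class's steps counted the median correction is +1.2 kcal/mol; four in five range from +0.7 kcal/mol to +1.6 kcal/mol; the step told here lies inside that range.

With 1.2 kcal/mol added, the electronic barrier met the barrier with zero-point energy within 0.5 kcal/mol in at least four of five counted steps; the same serves for a further step of the class.

Here: 4.8 kcal/mol by the sum, 4.6 kcal/mol by the calculation: 0.2 kcal/mol apart, inside the margin.

How often such an estimate holds was counted on some computed cases of the class; for further cases it may hold less often.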